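Question: for the addition shown as `C[C:2](c1ccccc1)=[N+:9]=[N-:1].[CH:4]#[CH:6]>>C[C@:2]1(c2ccccc2)[N:9]=[N:1][CH:6]=[CH:4]1`, how high is the barrier, how long are the two forming bonds at the saddle point, and where along the path does that saddle point sit?

The forecaster could see the drawn structures, the list of bonds that change, and the method to be used. It could see no energy, no distance and no bond order from the calculation. What the drawings show is this: partner A is `C[C:2](=[N+:9]=[N-:1])c1ccccc1`, which bears N1, C2 and N9, and partner B is `[CH:4]#[CH:6]`, which bears C4 and C6. In partner A the carbon C2 carries a methyl group and a phenyl ring and is joined to N9, which in turn is joined to the terminal nitrogen N1. Partner B is a two-carbon alkyne with one hydrogen on each carbon. Two new bonds are needed for the product. C2-C4 forms and N1-C6 forms, and the product is a five-membered ring with the methyl and phenyl groups still on C2.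

From these structures the forecaster reasoned that the methyl and phenyl groups would push electron density into partner A and raise its highest filled orbital. It thought that partner A would therefore act as the nucleophile, while the plain alkyne would be only a weak acceptor. The forecaster argued that the empty orbital of the alkyne should lie rather high, so the barrier should be neither small nor prohibitive. It reasoned further that the conjugation of the phenyl ring would stabilise the starting molecule and that part of this would be given up on the way to the saddle point. The methyl group was expected to add some cost at the carbon end.

On the geometry, the forecaster assumed that the carbon end of partner A would be its nucleophilic end, so C2-C4 should be the shorter of the two contacts and N1-C6 the longer one. It thought that the full substitution at C2 would push the alkyne away, so the difference between the two distances should stay limited. The forecaster judged that the reaction would release much energy, because two sigma bonds and a ring would be won at the price of one pi bond of the alkyne and of the delocalisation in partner A. It concluded that the saddle point should therefore come early, with both contacts still long against their final values.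

Now the calculation, beginning with the geometry. According to it, the path has a single stage, and the reacting atoms form a ring of five atoms at the saddle point. The optimised saddle point has C2-C4 at 2.22 Å at the transition state. On this carbon-carbon distance, the forecast of 2.25 Å for C2-C4 came out 0.03 Å too long, which counts as a hit. The other contact appears as N1-C6 at 2.29 Å. The forecast of 2.45 Å for N1-C6 came out 0.16 Å too long. For reference, the finished ring has C2-C4 at 1.50 Å at the product end of the path and N1-C6 at 1.43 Å.

The energies need a convention: what follows is electronic energy at ωB97M-V/def2-TZVP on geometries from B3LYP-D3(BJ)/def2-SVP in the gas phase wherever nothing else is named, with each barrier counted from the separated molecules. The climb to the saddle point is a barrier in electronic energy above the separated molecules at ωB97M-V/def2-TZVP//B3LYP-D3(BJ)/def2-SVP in the gas phase that comes to 14.5 kcal/mol. As for that height, the blind forecast of 22.0 kcal/mol for the barrier in electronic energy above the separated molecules at ωB97M-V/def2-TZVP//B3LYP-D3(BJ)/def2-SVP in the gas phase came out 7.5 kcal/mol too high. The whole step comes with a -53.5 kcal/mol reaction energy in electronic energy between the separate, relaxed molecules of the two sides at ωB97M-V/def2-TZVP//B3LYP-D3(BJ)/def2-SVP in the gas phase.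

What remains is the place of the saddle point along the path, which is read from bond orders; by bond order is meant the Wiberg bond order in the IAO basis, by charge the IAO charge, at B3LYP-D3(BJ)/def2-SVP. In these terms C2-C4 has made 30% of its change in bond order at the transition state, and N1-C6 has made 25% of its change in bond order. Across both, the two forming bonds have made 27% of their change in bond order on average. Regarding the position, the blind forecast that the transition state would be early holds: this is an early transition state.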